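`COc1cccc(CC[S@@H+:5][SiH2-:2])c1>>COc1cccc(CC[S:5][SiH3:2])c1`

`Fc1ccc(CC[S@@H+:5][SiH2-:2])cc1>>Fc1ccc(CC[S:5][SiH3:2])cc1`

The pair shown is made of two reactions of a single class: each time, from left to right as drawn, a shift of a hydrogen from sulfur to silicon in the Lewis adduct of a silylene with a single thiol molecule, the second half of the insertion into the S-H bond, computed in the gas phase.

The 3-methoxyphenyl member and the 4-fluorophenyl member share their reacting atoms, S5, Si2 and H5, and the two-carbon chain that ties S5 to a benzene ring. On the left-hand side of each reaction, S5 is bonded to H5, Si2 and the chain, and carries a formal positive charge; Si2 is bonded to S5 and two hydrogens, and carries a formal negative charge. On the right-hand side, S5 has the chain and Si2 as its two neighbours, Si2 bears three hydrogens, the former H5 among them, and neither atom carries a formal charge. In both members the right-hand side has one bond that the left-hand side has not, Si2-H5, and S5-H5 is gone. The one group that changes stands on the ring: the 3-methoxyphenyl member has a methoxy group meta to the chain, the 4-fluorophenyl member a fluorine atom para to it. Each group keeps its ring position on both sides of its reaction. It sits on neither S5 nor Si2, and on no atom next to them: the two methylene carbons of the chain and the ring lie between it and S5.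

What is compared throughout is the reaction energy at B3LYP-D3(BJ)/def2-SVP in the gas phase; reactants and products keep the structures optimised at B3LYP-D3(BJ)/def2-SVP, where their harmonic frequencies are computed as well; a difference of 1.0 kcal/mol or less is too close to call; above that, the lower reaction energy is the more negative or less positive one; both reaction energies are defined alike: the difference between the reactant and the product, each at its lowest located minimum, with the left-hand side subtracted; each free energy is that of ideal gases at 1 atm and 298.15 K.

In electronic energy the 3-methoxyphenyl member shows a reaction energy of -43.9 kcal/mol, the 4-fluorophenyl member one of -42.4 kcal/mol; the 3-methoxyphenyl member's reaction energy is the lower of the two, by 1.5 kcal/mol.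

For the reaction energy in free energy the calculation returns -41.4 kcal/mol for the 3-methoxyphenyl member and -40.8 kcal/mol for the 4-fluorophenyl member: a difference of 0.6 kcal/mol, too close to call.

On paper, the 4-fluorophenyl member's reaction forwards and the 3-methoxyphenyl member's backwards add up to an exchange, whose energy is the 4-fluorophenyl member's reaction energy less the 3-methoxyphenyl member's.

The 3-methoxyphenyl member's reaction energy shifts by +2.5 kcal/mol between electronic energy and free energy; the 4-fluorophenyl member's shifts by +1.6 kcal/mol; the difference between the two changes by 0.9 kcal/mol, from +1.5 kcal/mol to +0.6 kcal/mol.

For 123 counted pairs from 117 reactions of the class, a pair's difference changes by a median of 0.6 kcal/mol, against 1.2 kcal/mol for a reaction energy alone, both as sizes; in eight pairs out of ten the change is 1.3 kcal/mol or less; a lower member can be named in electronic energy in 60 pairs: in free energy the same member is lower in 30, the other in none, and the call is too close in 30; this pair is one of the pairs counted for the class.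

If a further pair from the class is to be judged, the difference in electronic energy serves as the estimate in free energy, to within 1.3 kcal/mol eight times out of ten; the ranking is kept in 30 of 60 ranked pairs; single reaction energies are shifted at least twice as much, 1.2 kcal/mol against 0.6 kcal/mol in the median; the 1.3 kcal/mol reflects how the differences scatter, not how accurate the harmonic treatment is.

Carried over unchanged, this pair's difference would be off by 0.9 kcal/mol, within the 1.3 kcal/mol allowed; the 3-methoxyphenyl member lies lower in electronic energy, while in free energy no lower member can be named.

How often such an estimate holds was counted on some computed cases of the class; for further cases it may hold less often.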